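Notes to self. Bonds to settle in `C[C:8](C)=[N+:6]=[N-:5].C[C:9](C=O)=[CH2:3]>>C[C:8]1(C)[N:6]=[N:5][C@:9](C)(C=O)[CH2:3]1`: C8-C3 forms and N5-C9 forms. C8-N6 drops to a single bond, and C3-C9 drops to a single bond. That makes two new bonds and two double bonds reduced to single ones; nothing on the drawing breaks outright.

Left-hand partner, `C[C:8](C)=[N+:6]=[N-:5]`: C8 carries two methyl groups and a double bond to N6, the middle nitrogen, which has the formal plus charge. N5 is the terminal nitrogen, with the formal minus charge. Right-hand partner, `[CH2:3]=[C:9](C)C=O`: C9 carries a methyl group and a formyl group, and C3 is the bare methylene end of its double bond. Neither partner has a ring.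

Pairing as drawn: the carbon end of the chain C8, N6, N5 goes to the methylene end, C3, and the nitrogen end goes to the substituted alkene carbon, C9. The formyl group stays out of the bond changes: its carbon-oxygen double bond is drawn the same on both sides of the arrow.

The result is `C[C:8]1(C)[CH2:3][C@@:9](C)(C=O)[N:5]=[N:6]1`, a five-membered ring running C8, N6, N5, C9, C3 and back to C8, with three carbons and two nitrogens. N6 and N5 are double-bonded on both sides of the arrow, and the formal charges are gone from the drawing. C8 keeps both methyl groups. C9 keeps its methyl and formyl groups and is a stereocentre in the ring.

So how high is the saddle point between the complex of the two partners and this ring?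

Energies are electronic, at B3LYP-D3(BJ)/def2-SVP; the barrier is counted from the complex of the two partners; each number in a solvent rests on single points at the gas-phase geometries and is set against the gas phase; 0.5 kcal/mol or less counts as about the same.

For this step the calculation arrives at a barrier of 8.1 kcal/mol in the gas phase.

With the conductor-like model, acetonitrile lowers the barrier by 1.6 kcal/mol; toluene lowers it by 0.8 kcal/mol.

With SMD, acetonitrile lowers the barrier by 1.3 kcal/mol; toluene lowers it by 0.4 kcal/mol: the second counts as about the same as in the gas phase.

For each solvent the two continuum models, the conductor-like one and SMD, give barriers within 0.5 kcal/mol of each other.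

By charge is meant the IAO charge.

The labelled atoms are C8, the carbon with the two methyl groups; N6, the middle nitrogen; N5, the terminal nitrogen; C9, the carbon with the methyl and formyl groups; and C3, the methylene carbon: at them C8-C3 forms, N5-C9 forms, C8-N6 drops to a single bond and C3-C9 drops to a single bond.

At the transition state the labelled atoms bear about as much charge, signs aside, as at the reactant end of the path.

Take 100 steps computed alike whose labelled atoms bear about as much charge, signs aside, at the transition state: acetonitrile in the conductor-like model lowers the barrier in 51 of them, leaves it about the same in 33 and raises it in 16; this step is among the 51 with the lower barrier; in SMD acetonitrile lowers this step's barrier.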